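Bonds to make and break in `[CH2:1]=[O+:2][O-:3].CC[OH:5]>>CC[O:5][CH2:1][O:2][OH:3]`: C1-O5 and O3-H5 form, O5-H5 breaks. As drawn, from left to right, this step is an addition of the O-H bond of a single water or alcohol molecule across a carbonyl oxide, computed in the gas phase. On the left, `[CH2:1]=[O+:2][O-:3]` is the carbonyl oxide, a three-atom chain of C1, O2 and O3. C1 is a methylene end, carrying two hydrogens and double-bonded to O2; O2 bears the formal plus charge and the terminal O3 the formal minus charge. Its partner `CC[OH:5]` is ethanol, where O5 carries the ethyl group and H5. On the right stands one neutral molecule, `CC[O:5][CH2:1][O:2][OH:3]`, a hydroperoxide with an ethoxy group on its methylene carbon. C1-O2 drops to a single bond, and both formal charges are gone. C1 now carries two oxygens, O5 and O2, beside its two hydrogens. H5 passes from O5 to O3, and O5 now links the ethyl group to C1. Each reaction energy is taken between the separate, relaxed molecules of the two sides; one set of geometries, optimised at B3LYP-D3(BJ)/def2-SVP, serves both levels; electronic energies in the gas phase are used throughout. This step's reaction energy is -55.0 kcal/mol at B3LYP-D3(BJ)/def2-SVP and -49.3 kcal/mol at B3LYP-D3(BJ)/def2-TZVP; the shift is +5.7 kcal/mol. In this class, with 95 steps counted, the shift has its median at +8.8 kcal/mol; +6.6 kcal/mol to +10.3 kcal/mol holds eight of ten; this step is among those counted and lies under that span. For a further step in this class, the reaction energy at B3LYP-D3(BJ)/def2-TZVP is estimated as the one at B3LYP-D3(BJ)/def2-SVP plus 8.8 kcal/mol, allowing 2.2 kcal/mol, as far as that span reaches from the median; it is the shift's spread that the margin measures: how near either level comes to the true value is another matter. Applied to this step, the rule turns -55.0 kcal/mol into -46.2 kcal/mol (plus 8.8 kcal/mol); the calculation at B3LYP-D3(BJ)/def2-TZVP has -49.3 kcal/mol; the difference, 3.1 kcal/mol, is outside the margin.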